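What happens to the bonds in `C[CH:9]=[N+:5]=[N-:6].CN(C)[C:1]#[N:7]>>CN(C)[C:1]1=[N:7][N:6]=[N:5][C@H:9]1C`, and what stands on each side of this step?

Two bonds have to be made, C9-C1 and N6-N7, while C9-N5 drops to a single bond and C1-N7 drops to a double bond; both of these atom pairs stay bonded. As drawn, from left to right, this step is a 1,3-dipolar cycloaddition of a diazo compound to a cyano group.

On the left stand two molecules. The diazo compound `C[CH:9]=[N+:5]=[N-:6]` is a chain of C9, N5 and N6, with a formal positive charge on N5, a formal negative charge on N6 and a methyl group on C9. The cyano compound `CN(C)[C:1]#[N:7]` has its triple bond between C1 and N7 and a dimethylamino group on C1. On the right stands one molecule, `C[C@@H:9]1[N:5]=[N:6][N:7]=[C:1]1N(C)C`, a five-membered ring of C1, N7, N6, N5 and C9 that carries no formal charges. In this ring C9 is a stereocentre, drawn as one of its two mirror forms.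

Throughout this class two molecules become one; each reaction energy is the difference between the separate, relaxed molecules of the two sides: what the product side has, less what the reactant side has; the level is B3LYP-D3(BJ)/def2-SVP in the gas phase, for geometries and harmonic frequencies too. The electronic reaction energy of this step, -25.3 kcal/mol, becomes -20.7 kcal/mol with zero-point energy: the correction amounts to +4.6 kcal/mol. Zero-point energy is what vibrations hold even at absolute zero; one molecule made from two has more vibrations than the two had together. Taking every class together, over 22,029 computed steps in which two molecules become one, none larger than 28 non-hydrogen atoms, the correction has a median of +4.5 kcal/mol, and four in five lie between +3.4 kcal/mol and +5.6 kcal/mol; so a step of no known class is estimated by its electronic reaction energy plus 4.5 kcal/mol, with 1.1 kcal/mol as the margin. That count is mostly of cycloadditions, though, and a whole class of any kind can lie outside its margin. In this class by itself 63 steps are counted: a median correction of +4.0 kcal/mol, with four in five from +3.2 kcal/mol to +4.6 kcal/mol; this step lies at the upper end of that range. For a further step of the class: add 4.0 kcal/mol to its electronic reaction energy to obtain the one with zero-point energy; margin 0.8 kcal/mol, that range's farthest reach from its median; neither margin says how accurate a reaction energy is at this level: each measures the spread of the correction. For this step the coarser estimate is -20.8 kcal/mol, the computed value -20.7 kcal/mol: 0.1 kcal/mol away, inside the coarser rule's margin of 1.1 kcal/mol. By the class's median, -25.3 kcal/mol plus 4.0 kcal/mol, the estimate for this step is -21.3 kcal/mol: a gap of 0.6 kcal/mol to the computed -20.7 kcal/mol, inside the class's margin of 0.8 kcal/mol; the nearer estimate is the coarser one.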